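I start with what has to be made and what has to be broken in `CC(C)c1cc[c:3]([O:6][C:5](C)=[S:9])cc1>>CC(C)c1cc[c:3]([S:9][C:5](C)=[O:6])cc1`: C3-S9 forms and C3-O6 breaks. The step drawn here, read from left to right, is a 1,3 shift of an aryl group from oxygen to sulfur in O-aryl thiono compounds. I read the left side atom by atom. C3 is a carbon of the benzene ring. It carries O6. O6 is joined to C5. C5 carries a methyl group and a double bond to S9. Para to C3, the ring carries an isopropyl group. Now the right side. C3 carries S9. S9 is joined to C5. C5 carries the same methyl group and a double bond to O6. The isopropyl group stays para to C3. The ring itself is drawn alike on both sides. The methyl group on C5 is drawn alike on both sides too. Both O6 and S9 stay on C5 from left to right. O6-C5 rises to a double bond and C5-S9 drops to a single bond. That gives me four atoms to keep in view: C3, O6, C5 and S9. C3 holds O6 on the left and S9 on the right. C3 is the atom I watch.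

Before any number, the terms: unless something else is named, barriers are counted from the minimum at the reactant end of the path and given in electronic energy, in the gas phase, at B3LYP-D3(BJ)/def2-SVP. For the bonds, the bond orders are of Wiberg's kind, in the IAO basis and the charges are IAO charges.

Now I walk the path from the reactant end. At C3 I look at two bonds, C3-S9 and C3-O6. At 1% of the stretch of the path in which the bonds change, the electronic energy at B3LYP-D3(BJ)/def2-SVP in the gas phase is 16.4 kcal/mol above the minimum at the reactant end of the path, with C3-S9 at 2.60 Å (bond order 0.06), C3-O6 at 1.46 Å (0.90).

Where does the transition state lie? The transition state comes at 49% of the stretch of the path in which the bonds change. How high is the barrier? The calculation gives a barrier of 42.5 kcal/mol at B3LYP-D3(BJ)/def2-SVP in the gas phase, in electronic energy, above the minimum at the reactant end of the path. Beside it stands a barrier of 44.7 kcal/mol at ωB97M-V/def2-TZVP//B3LYP-D3(BJ)/def2-SVP in the gas phase, in electronic energy, above the minimum at the reactant end of the path. Is that saddle point early, central or late by bond order? The two forming and breaking bonds have made 54% of their change in bond order at the transition state, on average: by that measure (under 40% early, over 60% late) it is central; where it lies on the way, in per cent of the stretch, is another measure. Along the path the bonds change in one stage.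

I stay at C3 and read C3-S9 and C3-O6 again. At 50% of the stretch of the path in which the bonds change, the electronic energy at B3LYP-D3(BJ)/def2-SVP in the gas phase is 42.4 kcal/mol above the minimum at the reactant end of the path, with C3-S9 at 2.30 Å (bond order 0.55), C3-O6 at 1.89 Å (0.40). The point at 50% of that stretch is not the path's end: its energy stands 53.4 kcal/mol above the minimum at the product end of the path. The step comes with a -11.0 kcal/mol reaction energy at B3LYP-D3(BJ)/def2-SVP in the gas phase, in electronic energy, between the minima at the two ends of the path.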